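`O=[c:2]1[o:5][n:9][c:3]([CH2:8]C2OCCO2)[o:7]1`

Start with what the drawing itself can vouch for. The reactant holds a five-membered ring. Its members are C2, O5, N9, C3 and O7, in that order. C2 carries an exocyclic oxygen, N9 sits between O5 and C3, and C3 carries the methylene carbon C8. C8 is joined to a dioxolane ring.

What exactly has to happen to these atoms? The step is drawn as `O=[c:2]1[o:5][n:9][c:3]([CH2:8]C2OCCO2)[o:7]1>>O=[C:2]=[O:5].C1COC([CH2:8][N:9]=[C:3]=[O:7])O1`. As drawn, from left to right, this step is a loss of carbon dioxide from a dioxazolone to an isocyanate (the Lossen type). As drawn, C8-N9 forms, while C8-C3, N9-O5 and C2-O7 break.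

What could be expected from structures alone? The forecaster reasoned that the ring with its weak nitrogen-oxygen bond should give way to very stable carbon dioxide and an isocyanate, with one molecule becoming two. It expected the electronic energy to drop on that account. The forecaster reasoned that the barrier should come from stretching the nitrogen-oxygen bond as the carbon-to-nitrogen shift begins. A primary alkyl group would migrate with no aryl or lone-pair help. The distorted ring with partial bonding at three centres should be costly.

How high is the saddle point, then, and counted how? What follows is electronic energy at ωB97M-V/def2-TZVP on geometries from B3LYP-D3(BJ)/def2-SVP in the gas phase wherever nothing else is named, with each barrier counted from the reactant at its lowest located minimum. The calculation gives a 43.7 kcal/mol barrier in electronic energy above the reactant at its lowest located minimum at ωB97M-V/def2-TZVP//B3LYP-D3(BJ)/def2-SVP in the gas phase. Concerning the height of the climb, the blind forecast of 37.0 kcal/mol for the barrier in electronic energy above the reactant at its lowest located minimum at ωB97M-V/def2-TZVP//B3LYP-D3(BJ)/def2-SVP in the gas phase lies 6.7 kcal/mol under the calculated value.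

But is that the only figure to quote for this saddle point? With zero-point motion included, the saddle point stands at a 40.4 kcal/mol barrier in electronic energy with zero-point energy above the reactant at its lowest located minimum at ωB97M-V/def2-TZVP//B3LYP-D3(BJ)/def2-SVP in the gas phase. Enthalpy comes next, with a 41.1 kcal/mol barrier in enthalpy above the reactant at its lowest located minimum at ωB97M-V/def2-TZVP//B3LYP-D3(BJ)/def2-SVP in the gas phase. Free energy brings a 39.4 kcal/mol barrier in free energy (harmonic, 1 atm) above the reactant at its lowest located minimum at ωB97M-V/def2-TZVP//B3LYP-D3(BJ)/def2-SVP in the gas phase.

What about the soft vibrations? The treatment after Grimme places the entropy of each vibration between that of a harmonic oscillator and that of a free rotor, closer to the rotor the softer the vibration, and leaves zero-point energy and enthalpy harmonic. Treated that way, the step has a 39.6 kcal/mol barrier in free energy (low modes after Grimme, 1 atm) above the reactant at its lowest located minimum at ωB97M-V/def2-TZVP//B3LYP-D3(BJ)/def2-SVP in the gas phase.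

Does the standard state matter? The computed climb is a 39.4 kcal/mol barrier in free energy (harmonic, 1 M) above the reactant at its lowest located minimum at ωB97M-V/def2-TZVP//B3LYP-D3(BJ)/def2-SVP in the gas phase. Beside it stands a 39.6 kcal/mol barrier in free energy (low modes after Grimme, 1 M) above the reactant at its lowest located minimum at ωB97M-V/def2-TZVP//B3LYP-D3(BJ)/def2-SVP in the gas phase.

Is the electronic figure tied to one method? With the saddle point and the minima on both sides kept as optimised at B3LYP-D3(BJ)/def2-SVP, the barrier in electronic energy above the reactant at its lowest located minimum in the gas phase comes to 39.3 kcal/mol at B3LYP-D3(BJ)/def2-SVP, 36.3 kcal/mol at B3LYP-D3(BJ)/def2-TZVP, 47.2 kcal/mol at PBE0-D3(BJ)/def2-SVP, 44.4 kcal/mol at ωB97X-D/def2-TZVP and 43.7 kcal/mol at ωB97M-V/def2-TZVP. What does each change do to the figure from the level that made the geometries? On the basis set, set against B3LYP-D3(BJ)/def2-SVP, B3LYP-D3(BJ)/def2-TZVP//B3LYP-D3(BJ)/def2-SVP lowers the barrier, counted from the reactant at its lowest located minimum, by 3.0 kcal/mol, both in electronic energy in the gas phase. For a change of functional, set against B3LYP-D3(BJ)/def2-SVP, PBE0-D3(BJ)/def2-SVP//B3LYP-D3(BJ)/def2-SVP raises the barrier, counted from the reactant at its lowest located minimum, by 7.9 kcal/mol, both in electronic energy in the gas phase. A further comparison of this kind is that set against B3LYP-D3(BJ)/def2-SVP, ωB97X-D/def2-TZVP//B3LYP-D3(BJ)/def2-SVP raises the barrier, counted from the reactant at its lowest located minimum, by 5.1 kcal/mol, both in electronic energy in the gas phase.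

Where does the step lead? The path ends with a reaction energy in electronic energy between the minima at the two ends of the path at B3LYP-D3(BJ)/def2-SVP in the gas phase that comes to -48.3 kcal/mol. The same path has a reaction energy in electronic energy between the minima at the two ends of the path at ωB97M-V/def2-TZVP//B3LYP-D3(BJ)/def2-SVP in the gas phase that comes to -43.1 kcal/mol. The products, once apart, give a reaction energy in electronic energy between the separate, relaxed molecules of the two sides at ωB97M-V/def2-TZVP//B3LYP-D3(BJ)/def2-SVP in the gas phase that comes to -38.2 kcal/mol. The blind forecast of -45.0 kcal/mol for the reaction energy in electronic energy between the separate, relaxed molecules of the two sides at ωB97M-V/def2-TZVP//B3LYP-D3(BJ)/def2-SVP in the gas phase lies 6.8 kcal/mol under the calculated value.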